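Let us start with what is on the board, before any energy. We have two molecules. The first is `C[N-:3][N+:1]#[C:6]C(F)(F)F`: a chain of three reacting atoms, N3, N1 and C6, with a methyl group on N3 and a trifluoromethyl group on C6. As drawn, N3 carries the negative formal charge and N1 the positive one, and N1 is triply bonded to C6. The second is `CCO[C:4](C)=[CH2:2]`: C4 carries an ethoxy group and a methyl group, and it is double-bonded to C2, a bare methylene end.

The two ends of the chain can meet the two ends of the double bond in two ways, and we should draw both. On the substituted carbon at carbon path, C6-C4 forms and N3-C2 forms, as in `C[N-:3][N+:1]#[C:6]C(F)(F)F.CCO[C:4](C)=[CH2:2]>>CCO[C@@:4]1(C)[C:6](C(F)(F)F)=[N:1][N:3](C)[CH2:2]1`. On the substituted carbon at nitrogen path, C6-C2 forms and N3-C4 forms, as in `C[N-:3][N+:1]#[C:6]C(F)(F)F.CCO[C:4](C)=[CH2:2]>>CCO[C@@:4]1(C)[N:3](C)[N:1]=[C:6](C(F)(F)F)[CH2:2]1`. Each way gives a five-membered ring holding C2, C4, C6, N1 and N3. Each way, C4-C2 drops to a single bond, and C6-N1, drawn triple at the start, is drawn double in the ring. The difference lies in the neighbours of C4: in one ring it is joined to the carbon with the trifluoromethyl group, in the other to the nitrogen with the methyl group.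

What would someone guess with only these drawings in hand? The forecaster reasoned that the ethoxy oxygen would push electron density onto C2, making it the nucleophilic end. The forecaster thought that C6 would be the electrophilic terminus and that its trifluoromethyl group would sharpen this. The forecaster argued that C2 should bond to C6 and that N3 should close onto C4, the end that could stabilise positive charge. The forecaster judged that the other pairing would be electronically mismatched and would set the two substituted termini side by side at one forming bond. The forecaster expected that the substituted carbon at nitrogen path would have the lower barrier, and it guessed a figure for the gap.

We need one convention on the board now: unless something else is named, an energy here is an electronic energy at ωB97M-V/def2-TZVP on geometries from B3LYP-D3(BJ)/def2-SVP in the gas phase and a barrier is counted from the separated molecules. On the ordering of the two barriers, the blind forecast that the substituted carbon at nitrogen path would have the lower barrier holds: the barrier in electronic energy above the separated molecules at ωB97M-V/def2-TZVP//B3LYP-D3(BJ)/def2-SVP in the gas phase on the substituted carbon at carbon path, 12.4 kcal/mol, is higher than that on the substituted carbon at nitrogen path, 7.2 kcal/mol. The blind forecast of 5.0 kcal/mol for the gap by which the substituted carbon at nitrogen path would lie below the other, both barriers taken in electronic energy above the separated molecules at ωB97M-V/def2-TZVP//B3LYP-D3(BJ)/def2-SVP in the gas phase, came out 0.2 kcal/mol too small, which counts as a hit.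

Now we walk each approach up to its saddle point. On both paths the reacting atoms at the transition state form a ring of five atoms. A note for the bonds we are about to follow: the bond orders are of Wiberg's kind, in the IAO basis, at B3LYP-D3(BJ)/def2-SVP. We begin with the substituted carbon at carbon path and measure its two forming bonds: the optimised structure has 2.33 Å for C6-C4 and 2.37 Å for N3-C2 at the transition state of the substituted carbon at carbon path. We put the same ruler on the substituted carbon at nitrogen path, whose saddle point has 2.25 Å for C6-C2 and 2.93 Å for N3-C4 at the transition state of the substituted carbon at nitrogen path. There, C6-C2 is further along than N3-C4 at the transition state of the substituted carbon at nitrogen path.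

Now we can write the outcome of the fork beside the two drawings. The substituted carbon at nitrogen path is favoured over the substituted carbon at carbon path, of the paths computed, and the barrier in electronic energy above the separated molecules at ωB97M-V/def2-TZVP//B3LYP-D3(BJ)/def2-SVP in the gas phase of the substituted carbon at carbon path lies 5.2 kcal/mol above that of the substituted carbon at nitrogen path.

What sets the two saddle points apart? We take the progress of the forming bonds. The mean share of their change in bond order that the two forming bonds have made at the transition state of the substituted carbon at nitrogen path, 17%, is smaller than that at the transition state of the substituted carbon at carbon path, 25%. Next on the board comes the synchronicity of each path. The synchronicity at the transition state of the substituted carbon at carbon path, 0.98, is larger than that at the transition state of the substituted carbon at nitrogen path, 0.45. And where do these saddle points sit along their paths? The transition state is early in both paths.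

We turn then to the two rings on the product side. The reaction energy in electronic energy between the separate, relaxed molecules of the two sides at ωB97M-V/def2-TZVP//B3LYP-D3(BJ)/def2-SVP in the gas phase on the substituted carbon at carbon path, -68.1 kcal/mol, is higher than that on the substituted carbon at nitrogen path, -74.7 kcal/mol. One more pair of barriers goes on the board. The barrier in electronic energy above the separated molecules at B3LYP-D3(BJ)/def2-SVP in the gas phase on the substituted carbon at carbon path, 6.7 kcal/mol, is higher than that on the substituted carbon at nitrogen path, 1.6 kcal/mol.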